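`FC(F)(F)c1c[n:3][c:1]([N:6]=[N+:4]=[N-:7])s1>>FC(F)(F)c1c[n:3]2[n:7][n:4][n:6][c:1]2s1`

`Fc1c[n:3][c:1]([N:6]=[N+:4]=[N-:7])s1>>Fc1c[n:3]2[n:7][n:4][n:6][c:1]2s1`

Each of the two reactions drawn here, read from left to right, is an azide-tetrazole ring closure.

The single change between the two structures is one substituent on the ring carbon bonded to sulfur: a trifluoromethyl group in the trifluoromethyl member, a fluorine atom in the fluoro member. Each reactant is a thiazole, a five-membered ring of sulfur, C1, N3 and two other carbons, with an azide group on C1. The azide chain runs from N6, bonded to C1, through N4, drawn with a positive formal charge, to the terminal N7, drawn with a negative one. The same atoms react in both members. The new bond N3-N7 forms between the chain end and the ring nitrogen, and no bond breaks. C1-N3 and N4-N6, drawn double in the reactant, drop to single bonds, and C1-N6 gains double-bond character. The substituent stands on neither C1 nor N3: its ring carbon is separated from C1 by sulfur and from N3 by the ring carbon that bears hydrogen. The drawn products carry no formal charges. Each product is bicyclic: a new five-membered tetrazole ring of C1, N3, N7, N4 and N6 is fused to the thiazole ring along C1-N3, with the substituent on its original carbon.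

Both members' barriers are counted from the reactant at its lowest located minimum; the kind of energy and the medium stay the same throughout: electronic energy, in the gas phase; a gap is called only where it is larger than 1.0 kcal/mol; the energies at both levels rest on the geometries optimised at B3LYP-D3(BJ)/def2-SVP.

At B3LYP/def2-SVP, the trifluoromethyl member has a barrier of 25.7 kcal/mol and the fluoro member one of 24.5 kcal/mol: the fluoro member has the lower barrier, by 1.2 kcal/mol.

The trifluoromethyl member's barrier stands at 25.1 kcal/mol and the fluoro member's at 23.9 kcal/mol at B3LYP-D3(BJ)/def2-SVP: the two lie 1.2 kcal/mol apart, and the fluoro member has the lower barrier.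

The barriers move by -0.6 kcal/mol for the trifluoromethyl member and by -0.6 kcal/mol for the fluoro member between B3LYP/def2-SVP and B3LYP-D3(BJ)/def2-SVP: taken as the fluoro member's barrier less the trifluoromethyl member's, the gap is -1.2 kcal/mol before the change and after, the same to the tenth.

Among 442 counted pairs that 386 reactions of the class form, the sizes of the moves have these medians: 0.6 kcal/mol for a barrier, 0.1 kcal/mol for a gap; for eight of ten gaps the move is 0.1 kcal/mol or less; counted over the 89 pairs whose gap is called at B3LYP/def2-SVP: the same order at B3LYP-D3(BJ)/def2-SVP in 82, the other order in none, too close to call in 7; this pair is one of those counted.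

Turning to a further pair of the class, the estimate of the gap at B3LYP-D3(BJ)/def2-SVP is the gap at B3LYP/def2-SVP, to within 0.1 kcal/mol in eight cases of ten; a barrier by itself moves by 0.6 kcal/mol in the median, at least twice as far as a gap (0.1 kcal/mol); the 0.1 kcal/mol comes from the spread of the gaps' moves and says nothing of the error of either level.

Here the gap moves by 0.0 kcal/mol, which is within the allowance of 0.1 kcal/mol; the fluoro member has the lower barrier at B3LYP/def2-SVP and at B3LYP-D3(BJ)/def2-SVP alike: the order holds.

How often such an estimate holds was counted on some computed cases of the class; for further cases it may hold less often.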